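Take `COC(=O)[C:4](=[CH2:6])[CH2:2][S:7][C:8]#[N:3]`, the methoxycarbonyl member. Its ester group sits directly on C4, which is double-bonded to C6 and single-bonded to C2. C2 carries S7, and S7 is joined through C8 to N3. In `[CH2:6]=[C:4]([CH2:2][S:7][C:8]#[N:3])CC(=O)OC`, the (methoxycarbonyl)methyl member, a methylene stands between C4 and that ester group.

What happens at these atoms? In the reaction as drawn, `COC(=O)[C:4](=[CH2:6])[CH2:2][S:7][C:8]#[N:3]>>COC(=O)[C:4]([CH2:6][N:3]=[C:8]=[S:7])=[CH2:2]`, S7-C2 breaks and N3-C6 forms. Six atoms, N3, C8, S7, C2, C4 and C6, make up the ring of the transition state. C4 carries the varied group and stands next to both reacting carbons, C2 and C6.

What should the methylene do? From the structures one would expect it to insulate the ester from the reacting carbons. The forecaster reasoned that the directly attached ester would lower the energy of the reactant by conjugation with the double bond. It expected the shift to cost some of that conjugation. It also expected the ester to raise the energy of an allyl fragment with some cationic character at the transition state. The forecaster concluded that the (methoxycarbonyl)methyl member would have the lower barrier and guessed a size for the gap.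

The level here is ωB97M-V/def2-TZVP//B3LYP-D3(BJ)/def2-SVP in the gas phase and the kind of energy electronic energy, save where another is named; a barrier is measured from the reactant at its lowest located minimum. As to the order of the two members, the blind forecast that the (methoxycarbonyl)methyl member would have the lower barrier does not hold: the barrier in electronic energy above the reactant at its lowest located minimum at ωB97M-V/def2-TZVP//B3LYP-D3(BJ)/def2-SVP in the gas phase for the methoxycarbonyl member, 26.9 kcal/mol, is lower than that for the (methoxycarbonyl)methyl member, 28.7 kcal/mol. The blind forecast of 1.5 kcal/mol for the gap by which the (methoxycarbonyl)methyl member would lie below the other, both barriers taken in electronic energy above the reactant at its lowest located minimum at ωB97M-V/def2-TZVP//B3LYP-D3(BJ)/def2-SVP in the gas phase, came out 3.3 kcal/mol too large. In the calculation, the barrier in electronic energy above the reactant at its lowest located minimum at ωB97M-V/def2-TZVP//B3LYP-D3(BJ)/def2-SVP in the gas phase of the methoxycarbonyl member lies 1.8 kcal/mol below that of the (methoxycarbonyl)methyl member.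

What do the two transition states look like? By bond order is meant the Wiberg bond order in the IAO basis, by charge the IAO charge, at B3LYP-D3(BJ)/def2-SVP. The transition state is central in both members. The next question is how S7-C2 and N3-C6 stand to each other in each member. Here S7-C2 is further along than N3-C6 at the transition state of the methoxycarbonyl member. Likewise, at the transition state of the (methoxycarbonyl)methyl member, N3-C6 is less advanced than S7-C2. As for how evenly the bonds change, the synchronicity at the transition state of the (methoxycarbonyl)methyl member, 0.65, is smaller than that at the transition state of the methoxycarbonyl member, 0.72.

How do the reacting atoms compare? At N3, the atom of the new bond, the charge on N3 at the transition state of the methoxycarbonyl member, -0.28 e, is more positive than that at the transition state of the (methoxycarbonyl)methyl member, -0.31 e. The methoxycarbonyl member shows C2 with a charge of -0.20 e at the transition state of the methoxycarbonyl member, and the other member shows C2 with a charge of -0.22 e at the transition state of the (methoxycarbonyl)methyl member. The two members are about the same in the mean share of their change in bond order that the two forming and breaking bonds have made, the charge on S7 and the charge on C6, all at the transition state.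

Where does the step end? The methoxycarbonyl member comes to a reaction energy for the methoxycarbonyl member of -3.0 kcal/mol in electronic energy between the reactant and the product, each at its lowest located minimum at ωB97M-V/def2-TZVP//B3LYP-D3(BJ)/def2-SVP in the gas phase. The other member comes to a reaction energy for the (methoxycarbonyl)methyl member of -4.0 kcal/mol in electronic energy between the reactant and the product, each at its lowest located minimum at ωB97M-V/def2-TZVP//B3LYP-D3(BJ)/def2-SVP in the gas phase.

One comparison of the barriers remains, and in it the barrier in electronic energy above the reactant at its lowest located minimum at B3LYP-D3(BJ)/def2-SVP in the gas phase for the (methoxycarbonyl)methyl member, 19.9 kcal/mol, and that for the methoxycarbonyl member, 19.0 kcal/mol, are about the same.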